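Five atoms make up the ring in which the bonds change at the saddle point of `O=S(=O)(c1ccccc1)[CH:5]=[N+:3]=[N-:1].FC(F)[C:9]#[CH:4]>>O=S(=O)(c1ccccc1)[C@@H:5]1[N:3]=[N:1][CH:4]=[C:9]1C(F)F`: C5, N3, N1, C4 and C9, closed by the contact between C9 and C5.

The step drawn here, read from left to right, is a 1,3-dipolar cycloaddition of a diazo compound to an alkyne.

I read a scheme like this the way I read one on a colleague's whiteboard: what each reactant is, what sits on the reacting atoms, then what joins to what. The diazo compound is `O=S(=O)(c1ccccc1)[CH:5]=[N+:3]=[N-:1]`. Its chain of three reacting atoms runs C5, N3, N1. C5 is the diazo carbon, N3 is the central nitrogen with the formal positive charge, and N1 is the end nitrogen with the formal negative charge. C5 bears one hydrogen and a phenylsulfonyl group, attached through sulfur, with two oxygens on that sulfur and the phenyl ring beyond it.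

The alkyne is `FC(F)[C:9]#[CH:4]`. Its triple bond joins C9 and C4. C4 is the terminal carbon and bears a hydrogen. C9 bears a difluoromethyl group: one carbon with two fluorines and a hydrogen.

Now the connections. C5-C9 forms, a new bond between the carbon with the sulfonyl group and the carbon with the difluoromethyl group. N1-C4 forms, a new bond between the end nitrogen and the terminal alkyne carbon. In the same step C5-N3 drops to a single bond and C9-C4 drops to a double bond. N1-N3 is drawn as a double bond on both sides of the arrow, and the formal charges on N1 and N3 are gone from the drawing of the product.

No atom leaves, and every atom of both reactants is found in the product, `O=S(=O)(c1ccccc1)[C@@H:5]1[N:3]=[N:1][CH:4]=[C:9]1C(F)F`. Going round its ring, C5 is bonded to N3 and C9, N3 is double-bonded to N1, N1 is bonded to C4, and C4 is double-bonded to C9. C4 still bears its hydrogen and C9 its difluoromethyl group. C5 still bears its hydrogen and the phenylsulfonyl group, and it is drawn as a stereocentre. The two substituents stand on neighbouring ring carbons, C5 and C9.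

Energies are electronic, at B3LYP-D3(BJ)/def2-SVP in the gas phase, counted from the complex of the two partners; how far a bond has come means the share made of its change in Wiberg bond order between the path's two ends.

This step's barrier is 17.0 kcal/mol and its reaction energy -52.5 kcal/mol.

At the saddle point C5-C9 measures 2.24 Å (bond order 0.29) and N1-C4 measures 2.33 Å (bond order 0.26).

26%: so far, on the mean, the two forming bonds have come at the saddle point; over 233 steps of the class, computed alike, the median is 27%, and the middle eight tenths run from 23% to 30%: this step lies inside that span.

Of these steps the half with a reaction energy of -44.0 kcal/mol or under has its saddle points at a median of 25%, the other half at 28%: in this class the bonds have come less far at the saddle points of the more downhill steps; this step is of the more downhill half.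

The 87 classes computed alike, cut in three by their median reaction energies: in the most downhill third (-107.9 kcal/mol to -31.5 kcal/mol) the classes' saddle points lie at a median of 27%, in the middle third at 39%, in the third at the uphill end (-9.5 kcal/mol to +39.7 kcal/mol) at 51%; this step's class, at -44.0 kcal/mol, is of the first third; for related steps textbooks know this direction, the more downhill the earlier the saddle point, as the Hammond postulate.

Eight of ten or more of the steps of this step's class keep within 4 points of its median; allow for as much on a next step of the class; less far the more downhill that next step is.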